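Student: How does this methyl tetrazole give off dinitrogen, and what does the climb look like?

Tutor: Let us begin at the reactant end of the path, with the ring still whole and every atom where the drawing puts it. The reaction is `C[n:1]1[n:3][n:7][c:6](-c2ncco2)[n:5]1>>C[N-:1][N+:5]#[C:6]c1ncco1.[N:3]#[N:7]`. The step drawn here, read from left to right, is a loss of dinitrogen from a 2,5-disubstituted tetrazole to a nitrile imine.

Read the left side atom by atom. The five-membered ring runs N1, N3, N7, C6, N5 and back to N1, so it holds four nitrogens and one carbon. The methyl group stands on N1. C6 carries the second ring, a five-membered ring with one oxygen and one nitrogen, and that ring is drawn alike on both sides of the arrow.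

Now read the right side. N3 and N7 have left as a molecule of dinitrogen, joined by a triple bond. N1 still carries the methyl group and now bears a negative formal charge. N5 bears a positive formal charge and is drawn with a triple bond to C6. Two ring bonds break, C6-N7 and N1-N3. N5 keeps both of its neighbours, N1 and C6.

To follow this along the path we need a convention. Unless something else is named, an energy here is an electronic energy at B3LYP-D3(BJ)/def2-SVP in the gas phase, and a barrier is counted from the minimum at the reactant end of the path. By bond order is meant the Wiberg bond order in the IAO basis.

Put your eye on C6-N7 and N1-N3: at 1% of the stretch of the path in which the bonds change the electronic energy at B3LYP-D3(BJ)/def2-SVP in the gas phase is 8.4 kcal/mol above the minimum at the reactant end of the path, with C6-N7 at 1.37 Å (bond order 1.29), N1-N3 at 1.43 Å (1.18).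

Do N1-N3 and C6-N7 change together or one after the other? Along the path N1-N3 changes before C6-N7. N1-N3 is half changed at 30% of the stretch of the path in which the bonds change, and C6-N7 is half changed at 54% of that stretch.

Where does the transition state lie? The transition state comes at 59% of that stretch. And how far along is it when counted by bond order? The two breaking bonds have made 69% of their change in bond order at the transition state, on average: by that measure (under 40% early, over 60% late) it is late; where it lies on the way, in per cent of the stretch, is another measure.

How high does it stand? The saddle point carries a barrier in electronic energy above the minimum at the reactant end of the path at B3LYP-D3(BJ)/def2-SVP in the gas phase that comes to 43.5 kcal/mol. Beside it stands a barrier in electronic energy above the minimum at the reactant end of the path at ωB97M-V/def2-TZVP//B3LYP-D3(BJ)/def2-SVP in the gas phase that comes to 51.9 kcal/mol.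

Return to C6-N7 and N1-N3 at the saddle point: at 59% of the stretch of the path in which the bonds change the electronic energy at B3LYP-D3(BJ)/def2-SVP in the gas phase is 43.5 kcal/mol above the minimum at the reactant end of the path, with C6-N7 at 1.80 Å (bond order 0.52), N1-N3 at 2.19 Å (0.31). At 59% of that stretch the path is not yet at its end: the energy there lies 21.7 kcal/mol above the minimum at the product end of the path. The step as drawn carries a reaction energy of 21.8 kcal/mol in electronic energy between the minima at the two ends of the path at B3LYP-D3(BJ)/def2-SVP in the gas phase.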